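How high is the barrier on this step? I start from the drawing. `[Pd:6]([Br:5])([C@H:2](C(=O)OC)[CH2:4]c1c(C)nc2c(c(c(C(=O)N[C@H](c3cnccc3)C)s2)N)c1C)<-[C:1]1N(C(=C(N1C)C)C)C>>[PdH:6]<-1([Br:5])(<-[CH:2](C(=O)OC)=[CH:4]1c1c(c2c(c(sc2nc1C)C(=O)N[C@H](c1cccnc1)C)N)C)<-[C:1]1N(C)C(=C(C)N1C)C` What happens here is a beta-hydride elimination at palladium. An arrow shows a ligand atom that lends electrons to the metal, and neighbouring carbons with arrows are held side-on as one unit. The source of geometries and energies is a neural network potential, OrbMol v2. I read the metal first. The ligands on Pd6 at the start include a tetramethyl imidazolylidene carbene and bromide. C2 carries a methyl ester, and C4 carries a fused pyridine and thiophene pair with a methyl group on each side of the attachment. The drawing omits it, but at the start H4 and C4 are already held by Pd6, an agostic contact. I follow H4 through the ring of Pd6, C2, C4 and H4. As drawn, Pd6-H4 forms, and C4-H4 breaks; C4 joins Pd6 as part of the bound alkene. The bound alkene ends with its two groups on opposite sides of the double bond. At the start C2 stands across Pd6 from C1, at the end the former H4 from Br5, and no rearranged form was examined.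

A blind forecaster had the structures, the kind of step and a remark on the starting form, and no number. It reasoned that the start was already agostic, with C4-H4 leaning on Pd6 opposite Br5 and C2 opposite the strongly donating carbene, so most of the approach had been paid for and only a short hydrogen shift remained, which pointed to a small barrier. It weighed the ester on C2, which strengthened the metal-carbon bond and resisted the shift, against the electron-poor alkene taking back-donation from a carbene-enriched metal and the benzylic hydrogen on C4 being easier to give up. It judged that the methyl groups flanking the heteroaryl attachment cost conjugation by twisting the ring yet relieved crowding as C4 flattened, and that all these effects roughly cancelled. It placed the hydride opposite bromide and the alkene opposite the carbene, and it thought the lost carbon-hydrogen bond only partly repaid by the metal-hydride and side-on alkene bonds, which left the product slightly uphill. With so small a step it took the saddle to be fairly late, the metal-hydrogen bond almost formed and the carbon-hydrogen bond heavily stretched.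

Now I turn to the calculation. The earlier and later steps of the cycle were not computed. The energies come first. OrbMol v2 aims to copy ωB97M-V/def2-TZVPD, and a small network taught at that level on similar steps corrected the electronic energies. I read the profile now. Barriers start from the first minimum, as gas-phase electronic energy, save where noted. This step carries a 2.2 kcal/mol barrier in electronic energy, and beside it I read a free energy barrier of 1.6 kcal/mol at 298 K and one atmosphere (Grimme's treatment of low modes). The barrier is that of a single starting conformer. For the barrier in electronic energy the forecast stood at 6.0 kcal/mol, 3.8 kcal/mol too high. The thermal terms stem from the potential without the correction. Where does the step end? The step ends 2.1 kcal/mol below its start in electronic energy. In free energy at 298 K, the end minus the start is -1.9 kcal/mol. For the end minus the start in electronic energy the forecast was 3.0 kcal/mol, 5.1 kcal/mol too high. Zero-point energy is missing from the electronic energies, while a hydrogen moves in this step. In one direction, forward or back, the barrier is near the error of the method.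

Where does the saddle sit along the hydrogen shift? I take the atoms around the metal first. Pd6-C4 passes from 2.29 Å in the reactant form to 2.24 Å at the saddle point. Pd6-C2 passes from 2.05 Å through 2.14 Å at the saddle to 2.25 Å. C2-C4 passes from 1.48 Å through 1.41 Å at the saddle point to 1.37 Å. In the reactant form Pd6-Br5 is 2.44 Å, at the transition state 2.50 Å, in the product form 2.54 Å. Pd6-C1 is 2.03 Å at the saddle point, against 2.06 Å in the reactant form and 1.99 Å in the product form. Then I follow H4 itself. C4-H4 runs from 1.22 Å in the reactant form to 1.66 Å in the transition structure. For C4-H4 in the transition structure the guess stood at 1.43 Å, 0.23 Å too short. Pd6-H4 is 1.56 Å at the transition state and 1.54 Å in the product form. On Pd6-H4 at the saddle point the forecaster named 1.61 Å, which is 0.05 Å too long.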